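`C[Si](C)(C)[C@@H:3]1[C:7](=O)[CH:4]=[C:1]1OC(F)(F)F>>C[Si](C)(C)/[CH:3]=[C:1](\OC(F)(F)F)[CH:4]=[C:7]=O`

`C[Si](C)(C)[C@H:3]1[C:7](=O)[CH:4]=[C:1]1c1ncco1>>C[Si](C)(C)/[CH:3]=[C:1](\c1ncco1)[CH:4]=[C:7]=O`

Each of the two reactions drawn here, read from left to right, is an electrocyclic ring opening of a cyclobutenone to a vinylketene.

In the trifluoromethoxy member and the oxazol-2-yl member alike, the reactant is a four-membered carbon ring holding a ketone and one ring double bond. In both, C3 carries a trimethylsilyl group and one hydrogen, C7 is the carbonyl carbon, C4 carries one hydrogen, and C4 and C1 are joined by the ring double bond. The bond changes are shared as well. C7-C3 breaks and the ring opens; no bond forms between atoms that are unconnected in the reactant. C7-C4 rises to a double bond, and C7 keeps its oxygen as the end of the ketene unit. C1-C3 rises to a double bond. C4-C1 drops to a single bond. The one group that is changed stands on C1. The trifluoromethoxy group is attached there through its oxygen, the oxazol-2-yl group through the ring carbon between its ring oxygen and ring nitrogen. C1 is an end of neither the breaking bond nor the carbonyl; it is bonded directly to C3, which loses a bond, and to C4. Each product is an open-chain vinylketene: C3, still bearing silicon, is doubly bonded to C1, and C4 links C1 to the ketene carbon C7.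

Both media are asked on one set of geometries, optimised in the gas phase; every barrier below is an electronic energy at B3LYP-D3(BJ)/def2-SVP; which barrier is the lower is said only for gaps over 1.0 kcal/mol; either member's barrier starts from the reactant at its lowest located minimum.

The trifluoromethoxy member comes to a barrier of 21.8 kcal/mol in the gas phase, the oxazol-2-yl member to one of 24.9 kcal/mol; the gap is 3.1 kcal/mol, and the lower barrier is the trifluoromethoxy member's.

In a conductor-like polarizable continuum model of acetonitrile the calculation gives 23.5 kcal/mol for the trifluoromethoxy member and 26.3 kcal/mol for the oxazol-2-yl member; the trifluoromethoxy member's is the lower by 2.8 kcal/mol.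

Between the gas phase and the conductor-like model of acetonitrile the two barriers move by +1.7 kcal/mol (the trifluoromethoxy member) and +1.4 kcal/mol (the oxazol-2-yl member); taken as the oxazol-2-yl member's barrier less the trifluoromethoxy member's, the gap is +3.1 kcal/mol in the gas phase and +2.8 kcal/mol in the conductor-like model of acetonitrile, a move of 0.3 kcal/mol.

Across 350 counted pairs of 307 reactions in this class, a barrier's move has a median size of 1.4 kcal/mol, a gap's move one of 0.4 kcal/mol, and eight of ten gaps move by no more than 0.7 kcal/mol; counted over the 237 pairs whose gap is called in the gas phase: the same order in the conductor-like model of acetonitrile in 213, the other order in none, too close to call in 24; this pair is one of those counted.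

With a further pair of the class in view, the gap in the gas phase carries over to the conductor-like model of acetonitrile as it is, within 0.7 kcal/mol in eight cases of ten; against a gap's 0.4 kcal/mol, a barrier's own median move is 1.4 kcal/mol: twice as much or more; what is counted is how the change of medium carries through a pair, not the error of the continuum model.

Worked on this pair: a move of 0.3 kcal/mol, within the 0.7 kcal/mol that eight of ten keep; the trifluoromethoxy member has the lower barrier in the gas phase and in the conductor-like model of acetonitrile alike: the order holds.

How often such an estimate holds was counted on some computed cases of the class; for further cases it may hold less often.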